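What can be read off the drawings before any energy is quoted? In `Cl[C:3]([CH:5]=[CH2:9])=[CH2:4]` a chlorine sits on C3, an inner carbon of a four-carbon chain whose methylene ends are C4 and C9. In `O=C1OC[CH:8]=[CH:7]1` the double bond C8-C7 lies inside a five-membered lactone ring: C7 stands next to the carbonyl carbon, C8 next to the ring methylene that is bonded to oxygen. The product `O=C1OC[C@@H:8]2[CH2:9][CH:5]=[C:3](Cl)[CH2:4][C@H:7]12` has two new bonds. C9-C8 forms, and C4-C7 forms. C9-C5, C3-C4 and C8-C7 each drop to a single bond, while C5-C3 rises to a double bond. At the saddle point the reacting atoms form a ring of six atoms, and the approach is endo.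

How high is the barrier? That question needs a convention before it can be answered: unless something else is named, an energy here is an electronic energy at ωB97M-V/def2-TZVP on geometries from B3LYP-D3(BJ)/def2-SVP in the gas phase, and a barrier is counted from the separated molecules. With that fixed, the computed saddle point stands at a barrier of 21.1 kcal/mol in electronic energy above the separated molecules at ωB97M-V/def2-TZVP//B3LYP-D3(BJ)/def2-SVP in the gas phase.

Which kind of energy is meant, though? Zero-point energy is the vibrational energy that a molecule keeps even in its ground vibrational state. Including it yields a barrier of 22.8 kcal/mol in electronic energy with zero-point energy above the separated molecules at ωB97M-V/def2-TZVP//B3LYP-D3(BJ)/def2-SVP in the gas phase. The thermal step comes next, and it leads to a barrier of 22.1 kcal/mol in enthalpy above the separated molecules at ωB97M-V/def2-TZVP//B3LYP-D3(BJ)/def2-SVP in the gas phase. What does the free energy say? The calculation finds a barrier of 36.0 kcal/mol in free energy (harmonic, 1 atm) above the separated molecules at ωB97M-V/def2-TZVP//B3LYP-D3(BJ)/def2-SVP in the gas phase. How are the low modes handled? Treated otherwise, they give a barrier of 36.5 kcal/mol in free energy (low modes after Grimme, 1 atm) above the separated molecules at ωB97M-V/def2-TZVP//B3LYP-D3(BJ)/def2-SVP in the gas phase. And which standard state applies? With the other one, the result is a barrier of 34.6 kcal/mol in free energy (low modes after Grimme, 1 M) above the separated molecules at ωB97M-V/def2-TZVP//B3LYP-D3(BJ)/def2-SVP in the gas phase.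

Does the number depend on the level chosen for the energy? Here on the geometries optimised at B3LYP-D3(BJ)/def2-SVP, the saddle point's and those of the minima on both sides, the barrier in electronic energy above the separated molecules in the gas phase comes to 14.2 kcal/mol at B3LYP-D3(BJ)/def2-SVP, 12.8 kcal/mol at PBE0-D3(BJ)/def2-SVP, 16.0 kcal/mol at PBE0-D3(BJ)/def2-TZVP, 18.3 kcal/mol at ωB97X-D/def2-SVP and 21.1 kcal/mol at ωB97M-V/def2-TZVP. Against the geometry's own level, in electronic energy in the gas phase, the change from B3LYP-D3(BJ)/def2-SVP to PBE0-D3(BJ)/def2-SVP//B3LYP-D3(BJ)/def2-SVP lowers the barrier, counted from the separated molecules, by 1.4 kcal/mol. Likewise, in electronic energy in the gas phase, the change from B3LYP-D3(BJ)/def2-SVP to PBE0-D3(BJ)/def2-TZVP//B3LYP-D3(BJ)/def2-SVP raises the barrier, counted from the separated molecules, by 1.8 kcal/mol. For the third, in electronic energy in the gas phase, the change from B3LYP-D3(BJ)/def2-SVP to ωB97X-D/def2-SVP//B3LYP-D3(BJ)/def2-SVP raises the barrier, counted from the separated molecules, by 4.1 kcal/mol.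

What does a surrounding medium do? For the one solvent, going from the gas phase to the SMD (solvation model based on density) continuum model of toluene at B3LYP-D3(BJ)/def2-SVP, in electronic energy, moves the barrier, counted from the separated molecules, by 0.1 kcal/mol, which counts as about the same. For the other, going from the gas phase to the SMD (solvation model based on density) continuum model of acetonitrile at B3LYP-D3(BJ)/def2-SVP, in electronic energy, moves the barrier, counted from the separated molecules, by 0.8 kcal/mol, which counts as about the same.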